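The bonds to be made and broken come straight from the drawn reaction: `C/[N:7]=[N+:3](\C)[N-:8]C.c1coc([C:2]#[CH:1])c1>>C[N:7]1[N:3](C)[N:8](C)[C:2](c2ccco2)=[CH:1]1`. As drawn, from left to right, this step is a 1,3-dipolar cycloaddition of an azimine to an alkyne. Two bonds have to be made, N7-C1 and N8-C2, and nothing comes apart completely as drawn. The other drawn changes are changes of order between atoms that stay joined: N7-N3 drops to a single bond, and C1-C2 goes from a triple bond to a double bond.

The nitrogen partner is a chain of three nitrogens, N7, N3 and N8, and each of them carries one methyl group. N7 is the uncharged end, tied to N3 by the double bond. N3 is the middle atom and carries the positive charge. N8 is the other end, carries the negative charge and is tied to N3 by a single bond.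

The other partner is an alkyne with its triple bond at the end of the molecule. C1 is the terminal carbon and bears one hydrogen. C2 bears a furan ring, attached through the ring carbon next to the furan oxygen. That ring has four carbons and one oxygen, and none of its bonds is among the drawn changes.

The ends of the nitrogen chain go onto the alkyne in one definite way: N7 onto the carbon with the hydrogen, N8 onto the carbon with the furan ring. New in the product is a five-membered ring of N7, N3, N8, C2 and C1, whose one double bond is C1-C2 and whose nitrogens carry no formal charge.

Geometries from B3LYP-D3(BJ)/def2-SVP; on them electronic energies in the gas phase, barriers from the separated molecules. Between M06-2X/def2-TZVP and ωB97M-V/def2-TZVP this step's barrier moves by 0.0 kcal/mol: from 24.6 kcal/mol to 24.6 kcal/mol. Its class, 255 steps computed alike, has a median of -0.9 kcal/mol for that change, with eight of ten from -1.7 kcal/mol to -0.2 kcal/mol: this step lies over the upper end of that span. A next step of this class computed alike: its barrier at M06-2X/def2-TZVP plus the class's median, give or take 0.8 kcal/mol, is what to expect at ωB97M-V/def2-TZVP: it held in eight of ten or more of these steps. This step's own sum, 23.7 kcal/mol, misses its barrier at ωB97M-V/def2-TZVP by 0.9 kcal/mol: more than the allowance.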